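Let us start with what is on the board. Our first molecule is `Cl[C:5]#[N+:6][N-:2]c1ccccc1`. Chlorine sits on C5, the phenyl ring sits on N2, and N6 stands between them, with a formal plus charge on N6 and a formal minus charge on N2. Our second molecule is `Fc1c(F)c(F)c([C:7]#[CH:9])c(F)c1F`. Its triple bond runs between C7 and C9. C7 carries the pentafluorophenyl ring and C9 carries hydrogen. So each end of the chain C5, N6, N2 has its own substituent, each end of the triple bond has its own, and we can join the ends in two ways.

Here is one way: `Cl[C:5]#[N+:6][N-:2]c1ccccc1.Fc1c(F)c(F)c([C:7]#[CH:9])c(F)c1F>>Fc1c(F)c(F)c(-[c:7]2[n:2](-c3ccccc3)[n:6][c:5](Cl)[cH:9]2)c(F)c1F`. Two bonds form, C5-C9 and N2-C7, and the pentafluorophenyl ring ends up on the ring carbon bonded to N2, the nitrogen that bears phenyl. This path goes by the name substituted carbon at nitrogen. Here is the other way: `Cl[C:5]#[N+:6][N-:2]c1ccccc1.Fc1c(F)c(F)c([C:7]#[CH:9])c(F)c1F>>Fc1c(F)c(F)c(-[c:7]2[c:5](Cl)[n:6][n:2](-c3ccccc3)[cH:9]2)c(F)c1F`. Again two bonds form, now C5-C7 and N2-C9, and the pentafluorophenyl ring ends up on the ring carbon bonded to C5, the carbon that bears chlorine. This path goes by the name substituted carbon at carbon. Either way the drawn product has a new ring of five atoms.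

What would one expect from the structures alone? The forecaster reasoned that the pentafluorophenyl ring would make the alkyne strongly electron-poor and ready to accept electron density from the other molecule. The forecaster thought that the largest donor coefficient of that molecule would sit on C5, even with chlorine there. It reasoned that conjugation with the fluorinated ring would pull the acceptor orbital away from C7, and that the largest acceptor coefficient would lie on C9. The best match should therefore be C5 with C9 and N2 with C7. The forecaster judged that the fluorinated ring beside the phenyl group on N2 would push back a little, and that the orbital match would outweigh it. The forecaster expected that the substituted carbon at nitrogen path would have the lower barrier. The forecaster guessed a size for the gap as well.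

Barriers are counted from the separated molecules; unless something else is named they are given in electronic energy, in the gas phase, at ωB97M-V/def2-TZVP//B3LYP-D3(BJ)/def2-SVP. On the two barriers, the blind forecast that the substituted carbon at nitrogen path would have the lower barrier holds: the barrier in electronic energy above the separated molecules at ωB97M-V/def2-TZVP//B3LYP-D3(BJ)/def2-SVP in the gas phase on the substituted carbon at carbon path, 4.1 kcal/mol, is higher than that on the substituted carbon at nitrogen path, 1.2 kcal/mol. The blind forecast of 2.5 kcal/mol for the gap by which the substituted carbon at nitrogen path would lie below the other, both barriers taken in electronic energy above the separated molecules at ωB97M-V/def2-TZVP//B3LYP-D3(BJ)/def2-SVP in the gas phase, came out 0.4 kcal/mol too small, which counts as a hit.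

Now we go to each saddle point and look at the two forming bonds. In both, the reacting atoms form a ring of five atoms. Bond orders are Wiberg bond orders in the IAO basis, at B3LYP-D3(BJ)/def2-SVP. On the substituted carbon at nitrogen path, the optimised structure has lengths of 2.27 Å for C5-C9 and 2.85 Å for N2-C7 at the transition state of the substituted carbon at nitrogen path. Turning to the other path, the calculation has lengths of 2.38 Å for C5-C7 and 2.40 Å for N2-C9 at the transition state of the substituted carbon at carbon path.

Now we set the two paths side by side on energy. Of the two, the substituted carbon at nitrogen path is favoured over the substituted carbon at carbon path, of the paths computed. In the calculation, the barrier in electronic energy above the separated molecules at ωB97M-V/def2-TZVP//B3LYP-D3(BJ)/def2-SVP in the gas phase of the substituted carbon at nitrogen path lies 2.9 kcal/mol below that of the substituted carbon at carbon path.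

What sets the two saddle points apart? We take one question at a time. How far have the forming bonds come? The mean share of their change in bond order that the two forming bonds have made at the transition state of the substituted carbon at carbon path, 14%, and that at the transition state of the substituted carbon at nitrogen path, 12%, are about the same. How evenly do the two forming bonds share the work? The synchronicity at the transition state of the substituted carbon at nitrogen path, 0.59, is smaller than that at the transition state of the substituted carbon at carbon path, 1.00. Looking closer at the even case, C5-C7 and N2-C9 are about equally far along at the transition state of the substituted carbon at carbon path. Where do the saddle points stand along their paths? The transition state is early in both paths.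

And the two products? The reaction energy in electronic energy between the separate, relaxed molecules of the two sides at ωB97M-V/def2-TZVP//B3LYP-D3(BJ)/def2-SVP in the gas phase on the substituted carbon at nitrogen path, -116.6 kcal/mol, is higher than that on the substituted carbon at carbon path, -117.7 kcal/mol. One last pair of barriers goes on the board. The barrier in electronic energy above the separated molecules at B3LYP-D3(BJ)/def2-SVP in the gas phase on the substituted carbon at carbon path, 0.4 kcal/mol, is higher than that on the substituted carbon at nitrogen path, -5.5 kcal/mol.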